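`N#C[C:6]#[N+:5][O-:2].CC[C:8]#[C:7]C(=O)OC`

A cyano group sits directly on C6, the carbon of the nitrile oxide `N#C[C:6]#[N+:5][O-:2]`. Next to C6 stands N5 with the formal positive charge, and O2 at the end of the chain carries the formal negative charge. The three atoms C6, N5 and O2 form an unbranched chain, with the triple bond C6-N5 at one end and the oxygen at the other. This molecule holds two carbon-nitrogen triple bonds, and only C6-N5 belongs to the reacting chain; the triple bond of the cyano group stays as drawn. The partner `CC[C:8]#[C:7]C(=O)OC` is an alkyne: an ethyl group stands on C8, and a methyl ester group stands on C7, attached through its carbonyl carbon. The two ends of the triple bond C8-C7 thus differ, and so do the two ends of the chain, so two pairings of the ends can be drawn. The product `CC[c:8]1[c:6](C#N)[n:5][o:2][c:7]1C(=O)OC`, an isoxazole, shows which pairing this step takes. Its five-membered ring reads O2, N5, C6, C8, C7 and closes back onto O2. The oxygen is bonded to the carbon with the ester group, and the carbon with the cyano group is bonded to the carbon with the ethyl group. All atoms of both reactants are found in the product, and no hydrogen changes place. The step has to make C6-C8 and O2-C7, two new bonds, and the triple bonds C6-N5 and C8-C7 each drop to a double bond of the ring as a localised drawing shows it. At the saddle point of this step the reacting atoms form a ring of five atoms.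

No structure was relaxed in a solvent: each number there rests on single points at the gas-phase geometries and is set against the gas phase; energies are electronic, at B3LYP-D3(BJ)/def2-SVP, the barrier counted from the complex of the two partners; 0.5 kcal/mol or less counts as about the same. For this cycloaddition the calculation gives a barrier of 19.3 kcal/mol in the gas phase. In acetonitrile the conductor-like model lowers the barrier by 0.6 kcal/mol and SMD leaves it unchanged to the tenth of a kcal/mol: the second counts as about the same as in the gas phase. In toluene the conductor-like model lowers the barrier by 0.3 kcal/mol and SMD raises it by 0.7 kcal/mol: the first counts as about the same as in the gas phase. In the conductor-like model the barrier comes out about the same in acetonitrile and in toluene: 0.3 kcal/mol apart. Charges are IAO charges. The labelled atoms are O2, N5 and C6 of the nitrile oxide and C7 and C8 of the alkyne: C6-C8 and O2-C7 form, C6-N5 and C8-C7 drop to double bonds, and N5-O2 becomes a bond of the ring. Signs aside, the labelled atoms bear 0.24 e less charge at the transition state than at the reactant end of the path. Take 100 steps computed alike whose labelled atoms bear over 0.10 e less charge, signs aside, at the transition state: acetonitrile in the conductor-like model lowers the barrier in 31 of them, leaves it about the same in 36 and raises it in 33; this step is among the 31 with the lower barrier; in SMD acetonitrile leaves this step's barrier about the same.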